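`C[C:2](C)=[CH:8]/[N:4]=[C:7](/C)N`

In the open-chain reactant, C2 carries two methyl groups and no hydrogen, while C7 carries a methyl group and an amino group. Between these two carbons lie C8, which bears one hydrogen, and N4, which bears no substituent. C2-C8 and C7-N4 are drawn as double bonds, with C8-N4 as the single bond between them. The step as drawn is `C[C:2](C)=[CH:8]/[N:4]=[C:7](/C)N>>C[C:2]1(C)[CH:8]=[N:4][C:7]1(C)N`. The two ends of the chain, C2 and C7, join: the new bond C7-C2 forms and closes a ring of four atoms, C2, C8, N4 and C7. Nothing breaks. In the same step C2-C8 drops to a single bond, C7-N4 drops to a single bond, and C8-N4 rises to a double bond. In the drawn product C2 still carries both methyl groups, C7 still carries its methyl and amino groups, and the one remaining double bond joins C8 to N4.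

The forecaster judged this a thermal electrocyclic closure of the conjugated chain and expected a single transition state with no intermediate, so the path should run in one stage. The forecaster reasoned that giving up conjugation for a ring with pinched angles would make the closure strongly uphill, and it expected a barrier standing above the reaction energy. It thought that the ring would form late, so the transition state should resemble the product and lie late along the path.

The path is now followed from its reactant end. The level is B3LYP-D3(BJ)/def2-SVP in the gas phase and the energies are given in electronic energy, unless something else is named; a barrier is counted from the minimum at the reactant end of the path. Bond orders are Wiberg bond orders in the IAO basis. C2 and C7, the two ends of the chain, are the atoms to watch: at 5% of the stretch of the path in which the bonds change the electronic energy at B3LYP-D3(BJ)/def2-SVP in the gas phase is 42.8 kcal/mol above the minimum at the reactant end of the path, with C7-C2 at 2.51 Å (bond order 0.10). Where along this stretch does the transition state lie? The transition state lies at 46% of the stretch of the path in which the bonds change. At the saddle point the calculation gives a barrier in electronic energy above the minimum at the reactant end of the path at B3LYP-D3(BJ)/def2-SVP in the gas phase that comes to 57.8 kcal/mol. Beside it stands a barrier in electronic energy above the minimum at the reactant end of the path at ωB97M-V/def2-TZVP//B3LYP-D3(BJ)/def2-SVP in the gas phase that comes to 57.4 kcal/mol. On the height of this climb, the blind forecast of 42.0 kcal/mol for the barrier in electronic energy above the minimum at the reactant end of the path at B3LYP-D3(BJ)/def2-SVP in the gas phase lies 15.8 kcal/mol under the calculated value. How far along the stretch does C7-C2 reach the midpoint of its change? C7-C2 reaches half of its change at 48% of the stretch of the path in which the bonds change. On where the saddle point sits, the blind forecast that the transition state would be late does not hold: judged by how far the bond changes have come, the transition state is central. The forecast that the path would run in one stage holds: the path runs in one stage. C7 and C2 are the atoms to read again: at 51% of the stretch of the path in which the bonds change the electronic energy at B3LYP-D3(BJ)/def2-SVP in the gas phase is 57.6 kcal/mol above the minimum at the reactant end of the path, with C7-C2 at 2.15 Å (bond order 0.52). The point at 51% of that stretch is not the path's end: its energy stands 36.0 kcal/mol above the minimum at the product end of the path. The closure as a whole comes with a 21.6 kcal/mol reaction energy in electronic energy between the minima at the two ends of the path at B3LYP-D3(BJ)/def2-SVP in the gas phase.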